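A: What can be said about this barrier before anything is computed for this molecule?
B: Start with the drawings. What is there?
A: The reactant is `C=[CH:6][N+:1](=C)[C:9](=C)[NH-:2]`. N1 carries the positive formal charge and holds three carbon partners: the vinyl carbon C6, a methylene group through a double bond, and C9. C9 bears a methylene group of its own and the negatively charged N2, which has one hydrogen.
B: And the product?
A: `C=[CH:6][NH:2][C:9](=C)[N:1]=C`. The vinyl group now stands on N2, and both formal charges are gone. N1 keeps its double bond to the methylene carbon and its link to C9.
B: So the vinyl group moves from one nitrogen to the other across C9. Which bonds does that take?
A: N2-C6 forms and C6-N1 breaks. N1, C9 and N2 stay linked throughout.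
B: Then we look for relatives. By what are they grouped, and how many are counted?
A: Let me say both in turn.
The class is defined by the bonds that form, break and change their bond order (N2-C6 forms, C6-N1 breaks, and N2-C9 changes its bond order), by one reactant molecule and by the RGD1 data set, computed anew at B3LYP-D3(BJ)/def2-SVP; nothing else is shared by rule.
The numbers of the class are counted over 38 of the reactions of this class from the RGD1 data set that we have computed anew, each with a path of our own that joins its two ends.
B: Geometry comes next. How far apart are the migrating carbon and its new partner at those saddle points?
A: The count gives a median N2-C6 length of 1.72 Å at the transition states of the class, bracketed by a 10th-percentile N2-C6 length of 1.57 Å and a 90th-percentile N2-C6 length of 2.02 Å.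
B: And the bond that is given up?
A: There we have a median C6-N1 length of 1.75 Å, with a 90th-percentile C6-N1 length of 2.02 Å.
B: What do those numbers say for our molecule, and how did they do once its own saddle point was located?
A: For the new bond, the class card's estimate of 1.72 Å for N2-C6 at the transition state, made without this reaction, came out 0.07 Å too short. For the old one, the class card's estimate of 1.75 Å for C6-N1 at the transition state, made without this reaction, came out 0.16 Å too long.
B: So what does this saddle point look like by itself?
A: The optimised structure has N2-C6 at 1.79 Å and C6-N1 at 1.59 Å at the transition state.
B: Lengths of two unlike stages are awkward to weigh against each other. Is there a measure of how far each bond has changed?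
A: Yes, through bond orders; the bond orders are of Wiberg's kind, in the IAO basis, at B3LYP-D3(BJ)/def2-SVP. By that measure, at the transition state, C6-N1 is less advanced than N2-C6. As for its place on the path, the saddle point is early.
B: Now the energies. Fix the convention before you quote one.
A: For what comes now, the level is ωB97M-V/def2-TZVP//B3LYP-D3(BJ)/def2-SVP in the gas phase and the energies are given in electronic energy, unless something else is named; a barrier is counted from the minimum at the reactant end of the path.
B: Where does the anchor lie?
A: The relatives show a median barrier of the class of 57.8 kcal/mol in electronic energy above the minimum at the reactant end of the path.
B: How well does such a number serve when it is tested on the relatives themselves?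
A: That test yields a mean absolute error of 16.0 kcal/mol for the card's own estimate of the barrier in electronic energy (the median of the other members), each member left out in turn.
B: And applied to our vinyl shift?
A: Here the class card's estimate of 58.4 kcal/mol for the barrier in electronic energy above the minimum at the reactant end of the path at ωB97M-V/def2-TZVP//B3LYP-D3(BJ)/def2-SVP in the gas phase, made without this reaction, came out 35.0 kcal/mol too high.
B: What lies at the other end of the path?
A: The product end comes with a reaction energy of -46.7 kcal/mol in electronic energy between the minima at the two ends of the path at ωB97M-V/def2-TZVP//B3LYP-D3(BJ)/def2-SVP in the gas phase.
B: And the climb itself, for the molecule in hand?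
A: The calculation for this reaction finds a 23.4 kcal/mol barrier in electronic energy above the minimum at the reactant end of the path at ωB97M-V/def2-TZVP//B3LYP-D3(BJ)/def2-SVP in the gas phase.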